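`N[CH:1]([N:5]=[CH2:8])[C:3](=O)O`

Let us put the bonds on the board. C3-N5 forms, and C1-C3 breaks. That is the whole of what the drawings demand in the way of making and breaking. The reactant is `N[CH:1]([N:5]=[CH2:8])[C:3](=O)O`. In it C1 is a carbon that carries four different things: a hydrogen, an amino group, the carboxylic acid carbon C3, and the imine nitrogen N5, which in turn is doubly bonded to the methylene carbon C8. The product is `[NH2+]=[CH:1][N:5]([C:3](=O)O)[CH2-:8]`. There the acid group stands on N5, C1 is drawn with a double bond to its own nitrogen, which now bears a positive formal charge, and C8 is drawn as a carbon with a negative formal charge, singly bonded to N5.

So the acid group moves from C1 to the neighbouring atom N5. Three atoms are involved, C1, C3 and N5, and C1 and N5 remain bonded to each other on both sides of the arrow. In the drawings C8-N5 drops to a single bond as well.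

What do we want to know? How high is the top of this path? Where along the path does the transition state lie? How long are C3-N5 and C1-C3, and how strong, at the points we stop at? And does the path have one stage or several?

We need two conventions on the board. For the energies: unless something else is named, an energy here is an electronic energy at B3LYP-D3(BJ)/def2-SVP in the gas phase, and a barrier is counted from the minimum at the reactant end of the path. For the bonds: bond orders are Wiberg bond orders in the IAO basis.

Now we walk from the reactant end. Our stop on the way up is a place to look at the triangle of C1, C3 and N5, and to ask how close the acid carbon stands to the nitrogen and how it is still held by C1. In the calculation, 23% into the stretch of the path in which the bonds change, the electronic energy at B3LYP-D3(BJ)/def2-SVP in the gas phase stands at 38.3 kcal/mol above the minimum at the reactant end of the path; C3-N5 is 1.80 Å long (bond order 0.28), C1-C3 is 1.63 Å long (0.77).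

Next, the top. Where is it? On this path, the transition state lies at 52% of the stretch of the path in which the bonds change. As for its character, judged by how far the bond changes have come, the transition state is late. And how do the two bonds compare there? The computed bond orders say that at the transition state, C1-C3 is less advanced than C3-N5. On the question of stages, the path has a single stage.

Now the height. The path's own top gives a barrier in electronic energy above the minimum at the reactant end of the path at B3LYP-D3(BJ)/def2-SVP in the gas phase that comes to 56.1 kcal/mol. On the same geometries, the second method yields a barrier in electronic energy above the minimum at the reactant end of the path at ωB97M-V/def2-TZVP//B3LYP-D3(BJ)/def2-SVP in the gas phase that comes to 63.6 kcal/mol.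

We go on over the top toward the product end. What there is to look at now is the same triangle from the other side: how the acid carbon is held by N5, and what is left between it and C1. We also want the energy at that place, counted as always from the reactant end. At our stop on the far side, 76% into the stretch of the path in which the bonds change, the electronic energy at B3LYP-D3(BJ)/def2-SVP in the gas phase stands at 49.3 kcal/mol above the minimum at the reactant end of the path; C3-N5 is 1.43 Å long (bond order 0.93), C1-C3 is 2.10 Å long (0.15).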